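The forecaster could see the structures, the bonds that change, the level, the medium and what was being asked. It could see no number from the calculation: no energy, no length, no bond order, no orbital. So the first part of these notes runs on drawings alone.

The step as drawn is `Br[c:7]1[cH:4][cH:8]o[cH:5]1.N#CC/[N:6]=[CH:1]/c1ccccc1>>N#CC[N:6]1[C@H:8]2O[C@H:5]([C:7](Br)=[CH:4]2)[C@@H:1]1c1ccccc1`. The step drawn here, read from left to right, is a hetero-Diels-Alder reaction of a diene with a heterodienophile. Partner A is `Br[c:7]1[cH:4][cH:8]o[cH:5]1`, which bears C4, C5, C7 and C8, and partner B is `N#CC/[N:6]=[CH:1]/c1ccccc1`, which bears C1 and N6.

Reading the drawing: in partner A the ring oxygen is bonded to C5 and C8, the bromine stands on C7, and C4 carries a hydrogen. In partner B, C1 carries the phenyl group and N6 carries the cyanomethyl arm. Two bonds form, C5-C1 and C8-N6. C1-N6 drops to a single bond and C7-C4 rises to a double bond, while C5-C7 and C4-C8 drop to single bonds. The ring oxygen stays bonded to C5 and C8, so it ends up as a bridge in the product.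

The forecaster reasoned that partner A would be a reluctant diene, since its ring would have to give up its stabilisation at the saddle point. It expected partner B to be a poor dienophile too, with only weak withdrawal from the cyanomethyl arm through its saturated carbon. The forecaster thought the bromine should also slightly reduce the electron richness of the diene. The forecaster concluded that the enthalpy barrier should stand clearly above that of a well matched pair, and it guessed a single figure for it.

The forecaster reasoned that C1 should be the more electrophilic end of C1-N6 and should carry the larger coefficient of the accepting orbital. It expected C5 to act as a nucleophilic carbon, and it argued that C5-C1 should be the shorter forming bond at the saddle point. The forecaster pictured N6 as the donor end of partner B, and it expected C8-N6 to lag at a clearly longer distance. The forecaster pictured partly formed bonds and a still nearly flat ring, and it concluded that the saddle point should be central, midway between reactants and product.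

Now for the calculation. The setting, unless another is named: enthalpy, ωB97X-D/def2-SVP//B3LYP-D3(BJ)/def2-SVP, the gas phase, with a barrier measured from the separated molecules. The path runs in one stage.

Height comes up for checking now. The first figure worth writing down is a barrier of 24.8 kcal/mol at B3LYP-D3(BJ)/def2-SVP in the gas phase, in electronic energy, above the separated molecules. The figure to compare comes next: a barrier of 27.4 kcal/mol at ωB97X-D/def2-SVP//B3LYP-D3(BJ)/def2-SVP in the gas phase, in enthalpy, above the separated molecules. The blind forecast of 27.0 kcal/mol for the barrier in enthalpy above the separated molecules at ωB97X-D/def2-SVP//B3LYP-D3(BJ)/def2-SVP in the gas phase lies 0.4 kcal/mol under the calculated value and counts as a hit. For the step from end to end I note a reaction energy of -3.5 kcal/mol at ωB97X-D/def2-SVP//B3LYP-D3(BJ)/def2-SVP in the gas phase, in enthalpy, between the separate, relaxed molecules of the two sides.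

The frontier orbitals come next, with the HOMO of partner A at -6.5 eV at B3LYP-D3(BJ)/def2-SVP and the LUMO of partner A at -0.2 eV at B3LYP-D3(BJ)/def2-SVP. Beside them stand the HOMO of partner B at -7.0 eV at B3LYP-D3(BJ)/def2-SVP and the LUMO of partner B at -1.7 eV at B3LYP-D3(BJ)/def2-SVP. The gap from the HOMO of partner B to the LUMO of partner A at B3LYP-D3(BJ)/def2-SVP, 6.8 eV, is larger than the gap from the HOMO of partner A to the LUMO of partner B at B3LYP-D3(BJ)/def2-SVP, 4.8 eV.

What does reaching the saddle point cost each partner? The electronic distortion energy of partner A at B3LYP-D3(BJ)/def2-SVP in the gas phase, 29.6 kcal/mol, is larger than that of partner B, 16.7 kcal/mol. Next comes an electronic interaction energy of -21.4 kcal/mol between the two distorted partners at the transition state at B3LYP-D3(BJ)/def2-SVP in the gas phase.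

Then the geometry, one forming bond at a time. The optimised structure has a C5-C1 distance of 2.19 Å at the transition state, against a C5-C1 distance of 1.58 Å at the product end of the path. The blind forecast of 2.15 Å for C5-C1 at the transition state is 0.04 Å shorter than the calculated value and counts as a hit. For the other forming bond, the computed path has a C8-N6 distance of 1.85 Å, against a C8-N6 distance of 1.48 Å at the product end of the path. The blind forecast of 2.50 Å for C8-N6 at the transition state is 0.65 Å longer than the calculated value. The guess that C5-C1 would be the shorter forming bond, with C8-N6 lagging, does not hold: C8-N6 is the shorter of the two.

The remaining question is how far the bonds have come. The charges are IAO charges and the bond orders are of Wiberg's kind, in the IAO basis, at B3LYP-D3(BJ)/def2-SVP. Within the old ring, the saddle point has a C7-C4 bond order of 1.57 at the transition state, a C5-C7 bond order of 1.22 and a C4-C8 bond order of 1.20. On the other partner stands a C1-N6 bond order of 1.32. Charge has crossed between the partners as well: partner A has given up 0.15 e of charge at the transition state, and partner B has taken up 0.15 e of charge at the transition state. The two forming bonds show a C5-C1 bond order of 0.42 at the transition state and a C8-N6 bond order of 0.55, with a synchronicity of 0.89 at the transition state. C5-C1 has made 46% of its change in bond order at the transition state, and C8-N6 has made 57% of its change in bond order. On average the two forming bonds stand at 51% of their change in bond order. The blind forecast that the transition state would be central holds: the saddle point is central.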